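Question: when the oxygen-bridged ring system `N#C[C:6]1=[C:9](c2ccccc2Cl)[C@H:5]2O[C@@H:4]1[CH:8]=[CH:1]2` comes apart into a furan and an alkyne, how high is the barrier for the loss of each of its two carbon bridges?

Answer: the structure as drawn has two bridgehead carbons, C4 and C5, each bonded to the ring oxygen. Two bridges of two carbons join them. One bridge is the double bond between C6 and C9, where C6 bears the cyano group and C9 bears the chlorophenyl ring. The other bridge is the double bond between C1 and C8, which bears hydrogens alone. C4 is bonded to C6 and C8, and C5 is bonded to C9 and C1.

A bridge leaves by breaking its two bonds to the bridgeheads, so the fork is plain. In `N#C[C:6]1=[C:9](c2ccccc2Cl)[C@H:5]2O[C@@H:4]1[CH:8]=[CH:1]2>>N#C[C:6]#[C:9]c1ccccc1Cl.o1[cH:5][cH:1][cH:8][cH:4]1`, C5-C9 and C4-C6 break: the substituted bridge leaves as the alkyne `N#CC#Cc1ccccc1Cl`, and the remaining ring becomes the parent furan `c1ccoc1`. In `N#C[C:6]1=[C:9](c2ccccc2Cl)[C@H:5]2O[C@@H:4]1[CH:8]=[CH:1]2>>N#C[c:6]1[c:9](-c2ccccc2Cl)[cH:5]o[cH:4]1.[CH:1]#[CH:8]`, C5-C1 and C4-C8 break: the bare bridge leaves as acetylene, `C#C`, and both groups stay on the furan `N#Cc1cocc1-c1ccccc1Cl`.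

From these structures one would expect the substituents to decide between the two paths. The forecaster reasoned that a triple bond growing between C6 and C9 would come into conjugation with the cyano group and the aryl ring. The forecaster thought that the cyano group would make that alkyne an electron-poor partner for an electron-rich furan. Bare acetylene was thought to gain little from any substituent, and the cyano group on the remaining furan should make that furan a poorer partner. The forecaster reasoned that a free furan with a conjugated alkyne would be the better-stabilized pair of products, and that the barriers should track the product energies. The forecaster expected that the loss of the more substituted bridge would have the lower barrier, and it guessed a figure for the gap.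

For the energies, barriers are counted from the reactant at its lowest located minimum; unless something else is named they are given in electronic energy, in the gas phase, at ωB97M-V/def2-TZVP//B3LYP-D3(BJ)/def2-SVP. The blind forecast that the loss of more substituted bridge path would have the lower barrier holds: the barrier in electronic energy above the reactant at its lowest located minimum at ωB97M-V/def2-TZVP//B3LYP-D3(BJ)/def2-SVP in the gas phase on the loss of less substituted bridge path, 43.1 kcal/mol, is higher than that on the loss of more substituted bridge path, 39.0 kcal/mol. As for the size of the gap, the blind forecast of 7.0 kcal/mol for the gap by which the loss of more substituted bridge path would lie below the other, both barriers taken in electronic energy above the reactant at its lowest located minimum at ωB97M-V/def2-TZVP//B3LYP-D3(BJ)/def2-SVP in the gas phase, came out 2.9 kcal/mol too large.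

Next comes the geometry at each saddle point, with the two breaking bonds of each path. For the extent of change, the bond orders are of Wiberg's kind, in the IAO basis, at B3LYP-D3(BJ)/def2-SVP.

Where the C6-C9 bridge departs, C5-C9 at the transition state of the loss of more substituted bridge path, 2.14 Å, and C4-C6, 2.12 Å, are about the same. In bond order, C5-C9 stands at 59% of its change in bond order at the transition state of the loss of more substituted bridge path, and C4-C6 stands at 59% of its change in bond order. C5-C9 and C4-C6 are about equally far along at the transition state of the loss of more substituted bridge path.

Where the C1-C8 bridge departs, C5-C1 at the transition state of the loss of less substituted bridge path, 2.19 Å, is longer than C4-C8, 2.13 Å. In bond order, C5-C1 stands at 62% of its change in bond order at the transition state of the loss of less substituted bridge path, and C4-C8 stands at 59% of its change in bond order.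

The answer is that the loss of more substituted bridge path is favoured over the loss of less substituted bridge path, of the paths computed, and the barrier in electronic energy above the reactant at its lowest located minimum at ωB97M-V/def2-TZVP//B3LYP-D3(BJ)/def2-SVP in the gas phase of the loss of less substituted bridge path lies 4.1 kcal/mol above that of the loss of more substituted bridge path.

What else sets the two transition states apart? Their place along each path comes first: the transition state of the loss of more substituted bridge path is central, while the transition state of the loss of less substituted bridge path is late. The two sides of each reaction can be set beside each other as well: the reaction energy in electronic energy between the separate, relaxed molecules of the two sides at ωB97M-V/def2-TZVP//B3LYP-D3(BJ)/def2-SVP in the gas phase on the loss of more substituted bridge path, 17.7 kcal/mol, is lower than that on the loss of less substituted bridge path, 19.4 kcal/mol. One further comparison concerns the barriers themselves: the barrier in electronic energy above the reactant at its lowest located minimum at B3LYP-D3(BJ)/def2-SVP in the gas phase on the loss of more substituted bridge path, 32.6 kcal/mol, is lower than that on the loss of less substituted bridge path, 39.9 kcal/mol.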